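I begin with what is drawn: `O=S(=O)(c1c(Cl)nc2n1ccs2)c1cn(CCN)c2c1[n:5]ccc2.[CH3:3][Cl:9]>>c1cc[n+:5](c2c1n(CCN)cc2S(=O)(=O)c1c(nc2n1ccs2)Cl)[CH3:3].[Cl-:9]`. The forecaster pictured N5 using its in-plane lone pair to attack C3 as chloride departs. The step is an SN2 attack on an alkyl halide by a pyridine-type nitrogen. I read the bonds off the drawing. N5-C3 forms and C3-Cl9 breaks. N5 is neutral in the substrate and carries a positive charge in the product. Two neutral reactants give a cation and an anion. That much is fixed.

Now I go back to the forecaster. It reasoned that only the attraction of the separating pair and the polarisability of the large substrate would stabilise that charge. The forecaster judged that this charge separation would set the height of the barrier. It thought the fused pyrrole ring would make N5 somewhat more nucleophilic. It reasoned that the sulfonyl group would work against this by withdrawing density. The forecaster concluded that these effects would largely cancel. It argued that the free energy correction would add only a small amount. The forecaster pictured a late transition state. It expected C3-Cl9 to be strongly stretched from its normal value. It expected N5-C3 to be well developed and longer than the bond in the product.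

I set that forecast down and open the calculation. Energies and structures were produced by OrbMol v2, which is a neural network potential. The measure is gas-phase free energy (low modes after Grimme, 298 K, 1 atm), from the two partners' complex, save where noted.

How high does the barrier lie? The calculation arrives at a barrier that comes to 35.8 kcal/mol. The blind guess of 31.0 kcal/mol for the barrier came out 4.8 kcal/mol too low. The path was followed from a single starting conformer.

I turn to the transition state itself. What does the geometry around C3 look like? I find N5-C3-Cl9 at 175° in the transition state. How far have the two bonds changed? Charges and Wiberg bond orders are those of GFN2-xTB. The saddle point shows N5-C3 with a bond order of 0.46 at the saddle and C3-Cl9 with a bond order of 0.45.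

I want the lengths next, one bond at a time. I take the bond to chlorine now. The reactant side has C3-Cl9 of length 1.79 Å at the path's reactant end. The saddle point has C3-Cl9 measuring 2.38 Å in the transition state. The forecast of 2.35 Å for C3-Cl9 lay 0.03 Å too short.

Last comes the bond to nitrogen. The product side has N5-C3 at 1.46 Å at the product end of the path. The saddle point has an N5-C3 separation of 1.89 Å at the saddle point. The forecast of 1.95 Å for N5-C3 ended up 0.06 Å too long. The potential stands in for ωB97M-V with def2-TZVPD.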